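What could the forecaster see? The drawn structures, the list of bonds that change, the method and the medium. No energy, no length, no bond order. I start from the same place.

The reactant is `CC1(O)C[C:4](C)(N)[C:6]1(O)[OH:9]`. It is a four-membered carbon ring. C6 sits in that ring and carries two hydroxyl groups. One of them is O9 with H9 on it. C4 is the ring neighbour of C6 and carries a methyl group and an amino group. The product is `CC(O)(C[CH:4](C)N)[C:6](O)=[O:9]`, an open chain that ends in a carboxylic acid group.

I commit to the bookkeeping. C4-C6 breaks, and the ring opens. O9-H9 breaks. C4-H9 forms. C6-O9 rises to a double bond. The reacting atoms O9, H9, C4 and C6 close a ring of four atoms at the saddle point.

Now the forecast. The forecaster reasoned that a hydrogen shift between two atoms bonded to the same carbon should be costly, because the partial bonds would have to be very bent. It expected some relief from the opening of the small ring. It also expected that the second hydroxyl group on C6 would stabilise the growing carbon-oxygen double bond, and that the nitrogen on C4 would help a little with whatever character develops there. The forecaster concluded that the barrier should stay high all the same without a catalyst. For the geometry it expected C4-C6 to be stretched clearly past a normal single bond and C4-H9 to be roughly midway to its final state. The forecaster argued that C4-C6 would have to be largely broken before H9 could reach C4, so it guessed a late transition state.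

On to the calculation. I take the geometry before anything else. The ring bond starts from a C4-C6 distance of 1.59 Å at the reactant end of the path. The optimised saddle point has a C4-C6 distance of 1.95 Å at the transition state. On this stretch, the forecast of 2.20 Å for C4-C6 was 0.25 Å too long.

Next the hydrogen. It leaves from an O9-H9 distance of 0.97 Å at the reactant end of the path and is found with an O9-H9 distance of 1.28 Å at the transition state. Toward carbon the saddle point shows a C4-H9 distance of 1.59 Å, and the finished bond is a C4-H9 distance of 1.11 Å at the product end of the path. The blind forecast of 1.45 Å for C4-H9 at the transition state was 0.14 Å too short, which counts as a hit.

How high is the climb? A convention comes before any energy: energies are given in electronic energy at ωB97M-V/def2-TZVP//B3LYP-D3(BJ)/def2-SVP in the gas phase, unless something else is named, and a barrier is counted from the minimum at the reactant end of the path. I look at the other two methods to begin with. One gives a 59.5 kcal/mol barrier in electronic energy above the minimum at the reactant end of the path at B3LYP-D3(BJ)/def2-SVP in the gas phase. Another gives a 63.6 kcal/mol barrier in electronic energy above the minimum at the reactant end of the path at M06-2X/def2-TZVP//B3LYP-D3(BJ)/def2-SVP in the gas phase. The reference value is a 63.1 kcal/mol barrier in electronic energy above the minimum at the reactant end of the path at ωB97M-V/def2-TZVP//B3LYP-D3(BJ)/def2-SVP in the gas phase. Against that number, the blind forecast of 58.0 kcal/mol for the barrier in electronic energy above the minimum at the reactant end of the path at ωB97M-V/def2-TZVP//B3LYP-D3(BJ)/def2-SVP in the gas phase was 5.1 kcal/mol too low.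

What lies at the other end? The calculation finds a reaction energy of -23.1 kcal/mol in electronic energy between the minima at the two ends of the path at ωB97M-V/def2-TZVP//B3LYP-D3(BJ)/def2-SVP in the gas phase.

How far has each bond come at the saddle point? A definition is needed here: by bond order is meant the Wiberg bond order in the IAO basis, by charge the IAO charge, at B3LYP-D3(BJ)/def2-SVP. For the ring bond, C4-C6 has covered 51% of the way to its product bond order at the transition state. For the hydroxyl bond, O9-H9 has covered 64% of the way to its product bond order. For the new bond to carbon, C4-H9 has covered 19% of the way to its product bond order. I also note that on average the three forming and breaking bonds stand at 45% of their change in bond order. Where on the path does that put the saddle point? As to its position, the blind forecast that the transition state would be late does not hold: the saddle point is central.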